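A: Here is the step: `C[C@H:9]1[S:4][CH:8]=[C:1]1F>>C/[CH:9]=[C:1](\F)[CH:8]=[S:4]`. S4-C9 breaks, and no pair of atoms that stood apart in the reactant gets joined.

B: Then what else changes in the drawing?

A: S4-C8 rises to a double bond. C1-C9 rises to a double bond. C8-C1 drops to a single bond.

B: So a four-membered ring becomes an open chain, with the fluorine and the methyl group kept on their carbons, and the sulfur sits at one end of that chain.

A: The step drawn here, read from left to right, is a four-electron ring opening of a 2H-thiete.

B: How high is the saddle point of this step? And when people quote "the barrier", which number do they mean, given that one saddle point can carry several?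

A: We need a convention for that. Energies are given in electronic energy at ωB97M-V/def2-TZVP//B3LYP-D3(BJ)/def2-SVP in the gas phase and a barrier is counted from the reactant at its lowest located minimum, unless something else is named. The step carries a barrier that comes to 28.9 kcal/mol above the reactant at its lowest located minimum, in electronic energy at ωB97M-V/def2-TZVP//B3LYP-D3(BJ)/def2-SVP in the gas phase.

B: Keep the geometries as they are and change only the level of the energy. What does each level give?

A: The barrier in electronic energy above the reactant at its lowest located minimum in the gas phase, always with the saddle point and the minima on both sides as optimised at B3LYP-D3(BJ)/def2-SVP, comes to 22.6 kcal/mol at B3LYP-D3(BJ)/def2-SVP, 28.0 kcal/mol at M06-2X/6-311+G(d,p), 28.2 kcal/mol at M06-2X/6-31G(d), 26.6 kcal/mol at PBE0-D3(BJ)/def2-SVP and 28.9 kcal/mol at ωB97M-V/def2-TZVP.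

B: Take the level that made the geometries as the reference. How far does each of the others stand from it? Begin with the one on the small basis set that the reference also uses.

A: Set against B3LYP-D3(BJ)/def2-SVP, PBE0-D3(BJ)/def2-SVP//B3LYP-D3(BJ)/def2-SVP raises the barrier, counted from the reactant at its lowest located minimum, by 4.0 kcal/mol; both barriers are in electronic energy in the gas phase.

B: And the next one?

A: Set against B3LYP-D3(BJ)/def2-SVP, M06-2X/6-31G(d)//B3LYP-D3(BJ)/def2-SVP raises the barrier, counted from the reactant at its lowest located minimum, by 5.6 kcal/mol; both barriers are in electronic energy in the gas phase.

B: And the remaining one from that family?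

A: Set against B3LYP-D3(BJ)/def2-SVP, M06-2X/6-311+G(d,p)//B3LYP-D3(BJ)/def2-SVP raises the barrier, counted from the reactant at its lowest located minimum, by 5.4 kcal/mol; both barriers are in electronic energy in the gas phase.

B: That covers the top of the path. Where does the step lead?

A: The step has a -10.3 kcal/mol reaction energy between the minima at the two ends of the path, in electronic energy at B3LYP-D3(BJ)/def2-SVP in the gas phase. It also has a -3.9 kcal/mol reaction energy between the minima at the two ends of the path, in electronic energy at ωB97M-V/def2-TZVP//B3LYP-D3(BJ)/def2-SVP in the gas phase.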